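In `C=[CH:5]C.N=[C:2]=[N:8]C=O>>[H]/N=[C:2](/[NH:8]C=O)[C:5](=C)C`, the bonds to be made are C2-C5 and N8-H5, and the bond to be broken is C5-H5. The steps of one class all share one pattern of changing bonds between the same elements; in this step a carbon-carbon bond forms, a hydrogen-nitrogen bond forms, a carbon-hydrogen bond breaks and a carbon-nitrogen double bond becomes a single bond; the members are steps that start from two molecules, taken from a public data set and computed anew. Membership goes by the changing bonds and by which of them share an atom, not by what else the molecules bear; the largest member has 10 non-hydrogen atoms. One molecule, `C=[CH:5]C`, is propene: its central carbon C5 bears the methyl group, a double bond to the methylene end, and the hydrogen H5. The other, `N=[C:2]=[N:8]C=O`, is a carbodiimide carrying a formyl group: its central carbon C2 has a double bond to each of two nitrogens and bears no hydrogen. One of these nitrogens bears one hydrogen; the other, N8, bears the formyl group through its carbonyl carbon. The carbon-carbon bond C2-C5 forms between the central carbons of the two molecules. H5 is lost from C5, and the new bond N8-H5 forms at the nitrogen bearing the formyl group, in the same step. N8-C2 drops to a single bond. At the saddle point the reacting atoms C2, C5, H5 and N8 form a ring of four atoms. In the product, `[H]/N=[C:2](/[NH:8]C=O)[C:5](=C)C`, C2 bears C5, N8 and the imine nitrogen with its hydrogen; N8 bears C2, the former H5 and the formyl group; C5 bears C2, the methyl group and the methylene end. In this class two molecules meet at the saddle point; level, geometries and harmonic frequencies: B3LYP-D3(BJ)/def2-SVP; ideal gases, 298.15 K, 1 atm each; barriers count from the separated molecules. Three terms lead from the electronic barrier to the free energy of activation: zero-point energy, thermal enthalpy, and minus the temperature times the entropy, each as a change. This step's barrier: 53.6 kcal/mol in electronic energy, 64.7 kcal/mol in free energy; the correction is +11.1 kcal/mol. The entropy term alone comes to +13.0 kcal/mol: at the saddle point two molecules move as one unit, and free motion has turned into vibration. Four in five of 75 counted steps of the class show a correction from +7.4 kcal/mol to +11.2 kcal/mol, median +9.0 kcal/mol; this step's correction lies inside that range. With 9.0 kcal/mol added, the electronic barrier met the barrier in free energy within 2.2 kcal/mol in at least four of five counted steps; the same serves for a further step of the class. Checked on this step itself: 62.6 kcal/mol from the rule, 64.7 kcal/mol from the calculation, a distance of 2.1 kcal/mol, inside the margin.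

How often such an estimate holds was counted on some computed cases of the class; for further cases it may hold less often.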